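`[Au+:1]<-1(<-[P:4](c2ccccc2)(c2ccccc2)c2ccccc2)<-[C:3](c2cccc(c2[OH:2])SC[C@H](O)Cn2ccc3ccccc23)#[C:5]1C`

Next to the metal sit the phosphorus P4 and the alkyne carbons C3 and C5. The step: `[Au+:1]<-1(<-[P:4](c2ccccc2)(c2ccccc2)c2ccccc2)<-[C:3](c2cccc(c2[OH:2])SC[C@H](O)Cn2ccc3ccccc23)#[C:5]1C>>[Au:1](<-[P:4](c1ccccc1)(c1ccccc1)c1ccccc1)[c:3]1c2c(c(SC[C@H](O)Cn3ccc4ccccc34)ccc2)[oH+:2][c:5]1C`

An arrow marks a ligand atom that lends electrons to the metal, and arrows from neighbouring carbons stand together for one side-on hold. At the start Au1 holds triphenylphosphine. Both energies and geometries stem from a neural network potential, OrbMol v2. C3 carries an aryl ring and C5 carries a methyl group. On that ring the carbon bearing the hydroxyl O2 sits between the carbon bonded to C3 and a carbon bearing sulfur, and the sulfur leads through a chain with its own hydroxyl to an indole nitrogen. What happens here is the closure of a five-membered ring by a neighbouring heteroatom on a gold-bound alkyne. As drawn, C5-O2 forms, and Au1-C5 breaks. The complex holds a single positive charge overall, and no counterion was included.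

The forecaster was given the drawing, the kind of step, the method and a note on the starting form, and no number. The forecaster took the phosphine as a strong donor that left the cationic gold a fairly soft activator, one that would hold the alkyne side-on and then slip toward C3, the future gold-bound vinyl carbon, leaving C5 open to attack. C5, with only a methyl group, seemed able to support the developing positive charge with little hindrance. The forecaster judged O2 a weak nucleophile, its lone pair shared with the ring, and reasoned that the closure was geometrically strained, with oxygen reaching the far alkyne carbon from within the plane. A hydrogen bond from the hydroxyl to the neighbouring sulfur, along with help to the cation from the flexible tail, probably favoured the start, and that pointed the forecaster to a moderate barrier. The forecaster expected the product to gain a new carbon-oxygen bond and an aromatic furan ring but to put positive charge on an acidic oxonium, with only the adjacent sulfur to hydrogen-bond to its proton, and settled on mild exothermicity. The saddle point was pictured as early to central, with C3 still on gold and the angle at C3 opening past a right angle.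

Now for the calculation, bonds first. In the first minimum Au1-C5 is 2.30 Å, at the saddle point 2.91 Å, in the second minimum 3.02 Å. C5-O2 is 1.89 Å at the transition state and 1.52 Å in the second minimum. Au1-C3 passes from 2.26 Å through 2.09 Å in the transition structure to 2.06 Å. In the first minimum C3-C5 is 1.22 Å, at the saddle point 1.28 Å, in the second minimum 1.32 Å. The angle Au1-C3-C5 passes from 76° in the first minimum to 118° at the saddle and to 125° in the second minimum. The angle P4-Au1-C3 moves from 172° at the saddle point to 171° in the second minimum.

Time to check the forecast's geometry. For C5-O2 at the saddle the guess came to 1.97 Å, 0.08 Å too long. The guess for Au1-C5 at the saddle, 2.75 Å, came out 0.16 Å too short.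

OrbMol v2 approximates ωB97M-V/def2-TZVPD; a small network taught at that level on similar steps corrected the electronic energies. Now the energies. The scale is gas-phase electronic energy, from the starting form. The step has to cross a 14.5 kcal/mol barrier. The path was traced from a single initial conformer. Counted from the start, the final form is 10.6 kcal/mol higher. The profile also holds a return barrier of 3.9 kcal/mol. The guess for the barrier, 13.0 kcal/mol, came out 1.5 kcal/mol too low. The guess for end minus start, -4.0 kcal/mol, turned out 14.6 kcal/mol too low. The earlier and later steps of the cycle were not computed.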